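How high is the barrier for this step? Begin with the drawing, and let the answer arrive at the end of the walk.

`CCC[C:1](c1cc(C(C)(C)C)c2c(c1)[C@](C)(CC)CO2)=[O:7].[IrH+:3]1<-2<-3<-4<-5(<-[cH]6[cH]2[cH]5[cH-]3[cH]46)<-[NH2:6]CC[N:5]1S(=O)(C)=O>>CCC[C@@H:1](c1cc(C(C)(C)C)c2c(c1)[C@](C)(CC)CO2)[OH:7].[Ir+:3]1<-2<-3<-4<-5(<-[cH-]6[cH]2[cH]3[cH]4[cH]56)[N:5](S(C)(=O)=O)CC[NH:6]1`

What happens here is the reduction of a carbonyl group by an iridium hydride and the amine bound beside it. Arrows mark ligand atoms that lend electrons to the metal, and arrows from neighbouring carbons stand together for one side-on hold. What sits on the metal? In the starting complex Ir3 bears cyclopentadienyl and a mesylated ethylenediamine. Read the labels on that complex with care: H3 is the hydrogen on Ir3, and H6 is one of the hydrogens on the amine nitrogen N6. Both geometries and energies were produced by the neural network potential OrbMol v2. The partner is a ketone, with C1 bonded to O7, to a propyl chain and to an aromatic ring. That ring bears a tert-butyl group and is fused to an oxygen ring, which holds a methyl and an ethyl group on a stereocentre.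

Which atoms move? As the drawing has it, C1-H3 and O7-H6 form while Ir3-H3 and N6-H6 break. The end of the drawing has C1 as a new stereocentre in an alcohol, and N6 keeps its remaining hydrogen on Ir3.

Is the complex charged? The charges drawn on the metal and on its ring cancel, and the complex is neutral. How do the partners meet? At the start and at the end the two molecules lie together as one complex. In the arrangement computed, the aromatic ring on C1 points away from the ring ligand of Ir3.

Start with the hydrogen leaving the metal. Ir3-H3 is 1.59 Å in the reactant form and 1.90 Å at the saddle. C1-H3 passes from 1.24 Å at the transition state to 1.10 Å in the product form. Then follow the hydrogen leaving nitrogen. In the reactant form N6-H6 is 1.02 Å, at the saddle point 1.21 Å. O7-H6 is 0.97 Å in the product form. The saddle-point length of O7-H6 is left out, as the method fixes it less well. Do the two hydrogens travel as one event, or in turn? The hydride still bridges metal and carbon at the transition state, nearer to carbon, while the proton is on the move. Do they travel along a line? At the transition state the angle Ir3-H3-C1 comes to 153°, and at the transition state the angle N6-H6-O7 comes to 166°.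

What happens to the rest of the frame meanwhile? O7-C1 runs from 1.22 Å in the reactant form to 1.33 Å at the saddle and to 1.42 Å in the product form. Ir3-N6 moves from 2.14 Å in the reactant form to 2.08 Å at the transition state and to 1.93 Å in the product form. Ir3-N5 stands at 2.05 Å at the saddle point, against 2.09 Å in the reactant form and 2.01 Å in the product form.

Now for the energies. OrbMol v2 imitates ωB97M-V/def2-TZVPD, and a small network taught at that level on like steps corrected its electronic energies. Zero-point energy is left out of the electronic energies, while a hydrogen moves in this step. The zero is the starting form, in gas-phase electronic energy. The answer to the opening question is a saddle point 28.2 kcal/mol above the start. One arrangement and conformer of the partners was followed, and a lower one may exist. Counted from the start, the final form is 11.6 kcal/mol higher, and that leaves a return barrier of 16.6 kcal/mol. Just this one step of the cycle was calculated.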